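I keep seeing different numbers for the barrier of one saddle point, so which of them is the barrier?

Let us start from the structures of one step: `CCC[C-:7]([C:3](C)=[CH2:2])[N+:8](C)=[CH2:4]>>CCC[C:7]1=[C:3](C)[CH2:2][CH2:4][N:8]1C`. On the left, C7 carries the formal negative charge and a propyl chain. C7 is bonded to N8, which carries the formal positive charge and a methyl group and stands doubly bonded to the methylene end C4. The other neighbour of C7 is C3, which bears a methyl group and stands doubly bonded to the methylene end C2. The step drawn here, read from left to right, is a 1,5-electrocyclisation of a C-vinyl azomethine ylide. C4-C2 is the new bond. C7-C3 rises to a double bond, while N8-C4 and C3-C2 each drop to a single bond. The product holds a ring of five atoms and carries no formal charges.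

Now your question, in three parts. How high is the saddle point above the reactant? How far does that figure move with the kind of energy? And how far does it move with the method and the medium?

We begin by fixing a convention: what follows is electronic energy at ωB97M-V/def2-TZVP on geometries from B3LYP-D3(BJ)/def2-SVP in the gas phase, with each barrier counted from the reactant at its lowest located minimum, wherever nothing else is named. On that footing, the calculation finds a barrier that comes to 8.2 kcal/mol in electronic energy above the reactant at its lowest located minimum at ωB97M-V/def2-TZVP//B3LYP-D3(BJ)/def2-SVP in the gas phase.

Next we go through the kinds of energy, one at a time. Zero-point energy is the first term to bring in, and it yields a barrier that comes to 7.9 kcal/mol in electronic energy with zero-point energy above the reactant at its lowest located minimum at ωB97M-V/def2-TZVP//B3LYP-D3(BJ)/def2-SVP in the gas phase. The enthalpy of activation is the difference in enthalpy between the saddle point and the reactant, each counted with its zero-point and thermal energy. For this step the enthalpy comes out as a barrier that comes to 7.6 kcal/mol in enthalpy above the reactant at its lowest located minimum at ωB97M-V/def2-TZVP//B3LYP-D3(BJ)/def2-SVP in the gas phase. The barrier, counted from the reactant at its lowest located minimum, moves by 0.6 kcal/mol when enthalpy takes the place of electronic energy at B3LYP-D3(BJ)/def2-SVP in the gas phase: the two values count as about the same. Free energy is the next kind, with a barrier that comes to 8.0 kcal/mol in free energy (harmonic, 1 atm) above the reactant at its lowest located minimum at ωB97M-V/def2-TZVP//B3LYP-D3(BJ)/def2-SVP in the gas phase. The barrier, counted from the reactant at its lowest located minimum, moves by 0.2 kcal/mol when free energy (harmonic, 1 atm) takes the place of electronic energy at B3LYP-D3(BJ)/def2-SVP in the gas phase: the two values count as about the same. The treatment of the low modes is the next choice, and here we have a barrier that comes to 8.1 kcal/mol in free energy (low modes after Grimme, 1 atm) above the reactant at its lowest located minimum at ωB97M-V/def2-TZVP//B3LYP-D3(BJ)/def2-SVP in the gas phase. The standard state is the remaining choice, and it brings a barrier that comes to 8.0 kcal/mol in free energy (harmonic, 1 M) above the reactant at its lowest located minimum at ωB97M-V/def2-TZVP//B3LYP-D3(BJ)/def2-SVP in the gas phase. Its partner with the other treatment of the low modes is a barrier that comes to 8.1 kcal/mol in free energy (low modes after Grimme, 1 M) above the reactant at its lowest located minimum at ωB97M-V/def2-TZVP//B3LYP-D3(BJ)/def2-SVP in the gas phase.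

Now let us keep the structures and change the method. Keeping the structures of the saddle point and of the minima on both sides as B3LYP-D3(BJ)/def2-SVP gave them, the barrier in electronic energy above the reactant at its lowest located minimum in the gas phase is 8.8 kcal/mol at B3LYP-D3(BJ)/def2-SVP, 9.2 kcal/mol at B3LYP/6-31G(d), 9.0 kcal/mol at M06-2X/6-31G(d), 8.1 kcal/mol at ωB97X-D/def2-SVP and 8.2 kcal/mol at ωB97M-V/def2-TZVP. How far does each method stand from the one that made the geometries? For the first swap, in electronic energy in the gas phase, the change from B3LYP-D3(BJ)/def2-SVP to B3LYP/6-31G(d)//B3LYP-D3(BJ)/def2-SVP moves the barrier, counted from the reactant at its lowest located minimum, by 0.4 kcal/mol: the two values count as about the same. For the second, in electronic energy in the gas phase, the change from B3LYP-D3(BJ)/def2-SVP to M06-2X/6-31G(d)//B3LYP-D3(BJ)/def2-SVP moves the barrier, counted from the reactant at its lowest located minimum, by 0.2 kcal/mol: the two values count as about the same. For the third, in electronic energy in the gas phase, the change from B3LYP-D3(BJ)/def2-SVP to ωB97X-D/def2-SVP//B3LYP-D3(BJ)/def2-SVP moves the barrier, counted from the reactant at its lowest located minimum, by 0.7 kcal/mol: the two values count as about the same.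

The medium is the last thing to vary. One solvent comes with two treatments, and the first is this: at B3LYP-D3(BJ)/def2-SVP, in electronic energy, a conductor-like polarizable continuum model of toluene in place of the gas phase moves the barrier, counted from the reactant at its lowest located minimum, by 0.5 kcal/mol: the two values count as about the same. With the second treatment, at B3LYP-D3(BJ)/def2-SVP, in electronic energy, the SMD (solvation model based on density) continuum model of toluene in place of the gas phase moves the barrier, counted from the reactant at its lowest located minimum, by 0.6 kcal/mol: the two values count as about the same. For the other solvent, at B3LYP-D3(BJ)/def2-SVP, in electronic energy, the SMD (solvation model based on density) continuum model of acetonitrile in place of the gas phase lowers the barrier, counted from the reactant at its lowest located minimum, by 1.5 kcal/mol.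

Where does the step lead?

The step has a -55.7 kcal/mol reaction energy in electronic energy between the minima at the two ends of the path at ωB97M-V/def2-TZVP//B3LYP-D3(BJ)/def2-SVP in the gas phase.

It also has a -49.6 kcal/mol reaction energy in electronic energy between the minima at the two ends of the path at B3LYP-D3(BJ)/def2-SVP in the gas phase.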